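What can be read off the drawing before any number is asked for? The reactant `C/[CH:4]=[C:7](/N)[C:2](=[O:6])[OH:8]` carries a carboxylic acid group at C2, with the carbonyl oxygen O6 and the hydroxyl oxygen O8 on it. C2 is bonded to C7, which bears an amino group and is doubly bonded to C4. C4 holds a methyl group and one hydrogen. In the product `C[CH:4]([OH:8])[C:7](N)=[C:2]=[O:6]` the hydroxyl group stands on C4. So C4-O8 forms and C2-O8 breaks. C7-C4 drops to a single bond and C2-C7 rises to a double bond, which leaves C2 doubly bonded on both sides. The reacting atoms C2, C7, C4 and O8 make a ring of four atoms at the transition state.

What would one expect from these structures alone? The forecaster reasoned that a hydroxyl group carried across a three-carbon unit through a four-membered ring would get no orbital help, so the barrier should be high. It thought that the amino group and the methyl group could steady positive character on the carbon chain, and it expected this to ease the climb only somewhat. The forecaster judged the product to be poorer in energy than the conjugated acid, so the transition state should come late. The forecaster argued that the hydroxyl group would have to loosen from C2 to reach C4, so the breaking bond was expected to change before the forming one. Both changes were expected to run within one event, with no intermediate.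

To test any of this, a convention has to be fixed: barriers are counted from the minimum at the reactant end of the path; unless something else is named they are given in electronic energy, in the gas phase, at B3LYP-D3(BJ)/def2-SVP. For the bonds, the bond orders are of Wiberg's kind, in the IAO basis.

Where do O8 and its two carbon partners stand at the start of the stretch? The calculation gives this much: 1% into the stretch of the path in which the bonds change, the electronic energy at B3LYP-D3(BJ)/def2-SVP in the gas phase stands at 33.4 kcal/mol above the minimum at the reactant end of the path; C4-O8 is 2.31 Å long (bond order 0.04), C2-O8 is 1.39 Å long (1.00).

The next thing to know is the place of the top. According to the calculation, the transition state lies at 43% of the stretch of the path in which the bonds change. On its character: the blind forecast that the transition state would be late does not hold: judged by how far the bond changes have come, the transition state is central.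

How high is that top? The calculation gives a barrier of 71.5 kcal/mol in electronic energy above the minimum at the reactant end of the path at B3LYP-D3(BJ)/def2-SVP in the gas phase. A second level on the same geometry gives a barrier of 70.8 kcal/mol in electronic energy above the minimum at the reactant end of the path at ωB97M-V/def2-TZVP//B3LYP-D3(BJ)/def2-SVP in the gas phase. Against the estimate, the blind forecast of 52.0 kcal/mol for the barrier in electronic energy above the minimum at the reactant end of the path at B3LYP-D3(BJ)/def2-SVP in the gas phase came out 19.5 kcal/mol too low.

Do the two bonds to O8 change one by one? Here the midpoints of the two changes are what has to be known. For the new bond, C4-O8 reaches half of its change at 43% of the stretch of the path in which the bonds change. For the old one, C2-O8 reaches half of its change at 49% of that stretch. On the sequence: the blind forecast that C2-O8 would change before C4-O8 along the path has the numbers leaning against it: they put C4-O8 ahead, though not by enough on every measure for a firm call. On the number of events: the forecast that the path would run in one stage holds: the path runs in one stage.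

What remains to look at is O8 at the product end, now beside C4 and away from C2. There the calculation shows that 99% into the stretch of the path in which the bonds change, the electronic energy at B3LYP-D3(BJ)/def2-SVP in the gas phase stands at 41.7 kcal/mol above the minimum at the reactant end of the path; C4-O8 is 1.44 Å long (bond order 0.93), C2-O8 is 2.23 Å long (0.08).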